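Begin at the reactant end of the path, before any bond has started to change. Two separate molecules stand there, and anyone planning this step wants them drawn out with their atoms numbered. One is the pyrone `O=c1o[cH:5][cH:6][cH:9][cH:4]1`, the other the alkene `C[Si](C)(C)O[CH:7]=[CH2:3]`. The whole step, as labelled, is `O=c1o[cH:5][cH:6][cH:9][cH:4]1.C[Si](C)(C)O[CH:7]=[CH2:3]>>C[Si](C)(C)O[C@@H:7]1[C@@H:5]2OC(=O)[C@@H:4]([CH:9]=[CH:6]2)[CH2:3]1`. As drawn, from left to right, this step is a Diels-Alder reaction of a 2-pyrone with an alkene.

Take the pyrone. It is a six-membered ring of five carbons and one oxygen, and that ring oxygen is bonded to the carbonyl carbon and to C5. Walking round from C5 you meet C6, then C9, then C4, and C4 is bonded back to the carbonyl carbon. Each of these four labelled carbons carries one hydrogen. C4 and C5 are the ends of that run, and their neighbours differ: C4 stands next to the carbonyl carbon of the ester group, while C5 is bonded directly to the ring oxygen.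

The alkene has two carbons. C3 is a methylene end with two hydrogens and no other group. C7 has one hydrogen and bears the oxygen of the trimethylsilyl ether group.

Now the bonds. C4-C3 forms and C5-C7 forms: these are the two new bonds, and none is drawn as breaking. The methylene end goes to the pyrone carbon beside the carbonyl group, and the oxygen-bearing alkene carbon goes to the pyrone carbon beside the ring oxygen. C3-C7 drops to a single bond. With the pyrone drawn in alternating bonds, C4-C9 and C6-C5 are its double bonds in the ring: each drops to a single bond, while C9-C6 rises to a double bond.

The product `C[Si](C)(C)O[C@H:7]1[CH2:3][C@@H:4]2[CH:9]=[CH:6][C@H:5]1OC2=O` is a bridged lactone, and every atom of both molecules is still in it. C4 and C5 are its bridgeheads, joined by three bridges of two atoms each: C9 and C6 with the new double bond; C3 and C7; and the carbonyl carbon with the ring oxygen. C5 and C7 are now neighbours, and each carries an oxygen. C4, C5 and C7 are stereocentres as drawn.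

Energies are electronic, at B3LYP-D3(BJ)/def2-SVP in the gas phase, counted from the complex of the two partners; how far a bond has come means the share made of its change in Wiberg bond order between the path's two ends. 26.0 kcal/mol up to the saddle point, -16.2 kcal/mol from end to end of the path. At the saddle point C4-C3 measures 2.14 Å (bond order 0.44) and C5-C7 measures 2.21 Å (bond order 0.37). On the mean the two forming bonds have come 42% of their way at the saddle point; the 181 steps of its class computed alike show a median of 40%, eight of ten between 37% and 43%: this step lies at the upper edge of that span, within a point of its end. Of these steps the half with a reaction energy of -14.4 kcal/mol or under has its saddle points at a median of 40%, the other half at 41%: within a point of each other: in this class the two halves do not part; this step is of the more downhill half. Beside two other classes computed alike, from the most downhill on, each with its median reaction energy and the median of how far the bonds have come at its saddle points: 54 steps of the kind a [2+2] cycloaddition of a ketene with an alkyne to a cyclobutenone: -40.7 kcal/mol, 36%; this step's own class, 181 steps: -14.4 kcal/mol, 40%; 38 steps of the kind a [2,3] rearrangement of an allyl sulfinate to an allyl sulfone: +3.2 kcal/mol, 46%. On a next step of this step's class allow for 3 points to either side of the class's median: eight of ten or more of its steps lie within that. At the more reliable ωB97M-V/def2-TZVP the median reaction energy for this step's class would be about -21 kcal/mol in place of -14.4 kcal/mol. At ωB97M-V/def2-TZVP the median reaction energy for the [2,3] rearrangement of an allyl sulfinate to an allyl sulfone would be about -11 kcal/mol in place of +3.2 kcal/mol, so over half of the steps counted for it are downhill, not uphill.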